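The propyl member: `C[C:5]#[N+:9][CH2-:8].CCC[C:1]#[N:3]>>CCC[C:1]1=[N:3][CH2:8][N:9]=[C:5]1C`. The methoxymethyl member: `C[C:5]#[N+:9][CH2-:8].COC[C:1]#[N:3]>>COC[C:1]1=[N:3][CH2:8][N:9]=[C:5]1C`. One class holds both reactions shown: taken from left to right as drawn, either one is a 1,3-dipolar cycloaddition of a nitrile ylide to a cyano group.

The nitrile ylide on the left-hand side is the same in both reactions: `[CH2-:8][N+:9]#[C:5]C`, with the methyl group on C5, N9 in the middle and the methylene end C8. Its partner is a nitrile with the cyano group C1 and N3: `CCC[C:1]#[N:3]` in the propyl member, `COC[C:1]#[N:3]` in the methoxymethyl member. The right-hand side is one molecule with a five-membered ring of C1, N3, C8, N9 and C5: `CCC[C:1]1=[N:3][CH2:8][N:9]=[C:5]1C` and `COC[C:1]1=[N:3][CH2:8][N:9]=[C:5]1C`. The ring has two bonds that the left-hand side lacks, C5-C1 and C8-N3, and none breaks. C1-N3 and C5-N9 are each a triple bond on the left and a double bond on the right. The one group changed stands on C1, an atom whose bonds change, on both sides: on the cyano carbon at the left, on the ring carbon at the right. In the methoxymethyl group, an oxygen stands where the propyl chain has its middle carbon.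

Right-hand side less left-hand side, taken between the separate, relaxed molecules of the two sides: that is either member's reaction energy; neither kind of energy has structures of its own: structures and harmonic frequencies are those of B3LYP-D3(BJ)/def2-SVP; lower means more negative or less positive, and a lower member is named only where the two differ by more than 1.0 kcal/mol; the reaction energies compared come from the single level B3LYP-D3(BJ)/def2-SVP, for the gas phase; the conditions behind a free energy are an ideal gas at 1 atm for each molecule, and 298.15 K; both reactions join two molecules into one; the entropy lost with the free motion of two molecules enters only the free energy, with a plus sign. In electronic energy the propyl member shows a reaction energy of -61.5 kcal/mol, the methoxymethyl member one of -64.9 kcal/mol: the methoxymethyl member is lower in reaction energy by 3.4 kcal/mol. The reaction energies in free energy are -42.9 kcal/mol (the propyl member) and -46.2 kcal/mol (the methoxymethyl member): the methoxymethyl member is lower in reaction energy by 3.3 kcal/mol. On paper, the methoxymethyl member's reaction forwards and the propyl member's backwards add up to an exchange, whose energy is the methoxymethyl member's reaction energy less the propyl member's. The step from electronic energy to free energy changes the reaction energy of the propyl member by +18.6 kcal/mol and that of the methoxymethyl member by +18.7 kcal/mol; with its sign, the difference is -3.4 kcal/mol before and -3.3 kcal/mol after the change, 0.1 kcal/mol apart. In this class, where 38 pairs of 30 reactions are counted, 0.7 kcal/mol is the median size of a difference's change, 18.7 kcal/mol that of a reaction energy's shift; in eight pairs out of ten the change is 1.4 kcal/mol or less; for the 27 pairs that can be ranked in electronic energy, the ranking in free energy is the same in 24, reversed in 1 and too close to call in 2; this pair is part of that count. For a pair of the class that was not counted, carry the difference in electronic energy over unchanged; eight times out of ten the difference in free energy lies within 1.4 kcal/mol of that; the lower member stays the lower in 24 of 27 pairs that can be ranked; the 0.7 kcal/mol of a difference compares with 18.7 kcal/mol for a reaction energy on its own: at least double; the 1.4 kcal/mol reflects how the differences scatter, not how accurate the harmonic treatment is. Carried over unchanged, this pair's difference would be off by 0.1 kcal/mol, within the 1.4 kcal/mol allowed; in electronic energy as in free energy, the lower reaction energy belongs to the methoxymethyl member.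

How often such an estimate holds was counted on some computed cases of the class; for further cases it may hold less often.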